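Student: Which bonds change when this boron compound meets butanal, and what stands on the product side?

Tutor: Begin with the ring of atoms in which the bonds change, and read it from the drawing: `CO[B:3](OC)[CH2:9][C:2]#[CH:1].CCC[CH:4]=[O:5]>>CCC[C@H:4]([CH:1]=[C:2]=[CH2:9])[O:5][B:3](OC)OC`. As drawn, from left to right, this step is a propargylboration of an aldehyde, in which the far end of the triple bond takes the carbonyl carbon over a ring of six. The left side has two molecules. One is a boronic ester: B3 carries two methoxy groups and the methylene carbon C9, and C9 stands on C2 of the triple bond C1-C2. The other is butanal, with a propyl chain on the carbonyl carbon C4 and the carbonyl oxygen O5. The ring runs through C1, C2, C9, B3, O5 and C4. Two bonds are new on the product side: C1-C4 forms between the alkyne end and the carbonyl carbon, and B3-O5 forms between boron and the carbonyl oxygen. One bond is gone: C9-B3 breaks. The drawn order changes as well: C1-C2 drops from a triple to a double bond, C2-C9 rises to a double bond, and O5-C4 drops to a single bond. The right side holds one molecule, an allene with C9 as its methylene end and C2 as its central carbon. C4 is a stereocentre there, drawn in one configuration. The boron end of the product is a borate ester: B3 carries three oxygen atoms, O5 among them.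

In this class two molecules become one; everything here is at B3LYP-D3(BJ)/def2-SVP in the gas phase, the geometries and harmonic frequencies too; a reaction energy here is the product side's energy less the reactant side's, taken between the separate, relaxed molecules of the two sides; each species counts as an ideal gas at 1 atm, 298.15 K. The electronic reaction energy of this step, -47.5 kcal/mol, becomes -31.6 kcal/mol in free energy: the correction amounts to +15.9 kcal/mol. The entropy term alone comes to +12.8 kcal/mol: the product is one molecule where two moved and turned freely, and that motion is now vibration; the rest of the correction, +3.1 kcal/mol, is zero-point energy and thermal enthalpy. Taking every class together, over 22,021 computed steps in which two molecules become one, none larger than 28 non-hydrogen atoms, the middle one of the corrections is +18.1 kcal/mol; four in five stay between +16.1 kcal/mol and +19.7 kcal/mol; without a class to go by, the estimate is the electronic reaction energy plus 18.1 kcal/mol, give or take 2.0 kcal/mol. The margin is too narrow for some kinds of joining, though, whose correction is only about 15 kcal/mol. Within the class, over 34 counted steps, the correction has its median at +15.9 kcal/mol; +14.8 kcal/mol to +16.7 kcal/mol holds four of five; the step told here stands inside that range. The reaction energy in free energy of a further step of this class is estimated by its electronic reaction energy plus 15.9 kcal/mol, the margin being 1.1 kcal/mol (how far that range reaches from its median); it is the correction's spread that the margin measures: how accurate the reaction energy is at this level is another matter. On this step, by the count of molecules alone, -47.5 kcal/mol plus 18.1 kcal/mol gives -29.4 kcal/mol, 2.2 kcal/mol from the computed -31.6 kcal/mol: outside the count's margin of 2.0 kcal/mol. With the class's median, -47.5 kcal/mol plus 15.9 kcal/mol, the estimate for this step, -31.6 kcal/mol, meets the computed value to the tenth; of the two the class's rule lands nearer.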